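`c1ccc([N-:1][N+:4]#[CH:8])cc1.COC(=O)OC[C:2]#[CH:5]`

I look at the drawing before anything else. One partner is `c1ccc([N-:1][N+:4]#[CH:8])cc1`: a phenyl group sits on N1, N4 stands in the middle, and C8 carries a hydrogen. The other partner is an alkyne with a bare hydrogen on C5 and a methylene on C2. That methylene holds the methoxycarbonyloxy group in `COC(=O)OC[C:2]#[CH:5]` and the trifluoromethyl group in `FC(F)(F)C[C:2]#[CH:5]`. The group that changes therefore stands one atom removed from C2, on no atom that gains a bond but on a neighbour of one. The first partner is the same in both reactions. For the methoxycarbonyloxy member the whole step, with labels, is `c1ccc([N-:1][N+:4]#[CH:8])cc1.COC(=O)OC[C:2]#[CH:5]>>COC(=O)OC[c:2]1[cH:8][n:4][n:1](-c2ccccc2)[cH:5]1`. Two bonds must form, C8-C2 and N1-C5, and the phenyl group ends up on a ring nitrogen.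

From these structures the forecaster reasoned that neither group could act by conjugation with the triple bond. The forecaster assumed that the first partner would feed electrons into the alkyne. It expected the trifluoromethyl group to pull electrons harder, and that pull should give its alkyne a slight advantage. The forecaster thought the oxygens of the methoxycarbonyloxy group could offer a weak contact to the hydrogen on C8, and that contact would work the other way. It judged both effects small because the saturated methylene would insulate the group. The forecaster concluded that the two barriers would be the same, with a slight residual gap and the trifluoromethyl member very slightly the easier.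

Energies are given in electronic energy at ωB97M-V/def2-TZVP//B3LYP-D3(BJ)/def2-SVP in the gas phase, unless something else is named, and a barrier is counted from the separated molecules. As to the two alkynes, the blind forecast that the two barriers would come out about the same does not hold: the barrier in electronic energy above the separated molecules at ωB97M-V/def2-TZVP//B3LYP-D3(BJ)/def2-SVP in the gas phase for the methoxycarbonyloxy member, 7.5 kcal/mol, is lower than that for the trifluoromethyl member, 8.8 kcal/mol. Put as one figure, the barrier in electronic energy above the separated molecules at ωB97M-V/def2-TZVP//B3LYP-D3(BJ)/def2-SVP in the gas phase of the methoxycarbonyloxy member lies 1.3 kcal/mol below that of the trifluoromethyl member. The blind forecast of 0.5 kcal/mol for the gap between the two barriers in electronic energy above the separated molecules at ωB97M-V/def2-TZVP//B3LYP-D3(BJ)/def2-SVP in the gas phase came out 0.8 kcal/mol too small.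

Now the transition state of each member, starting from the atoms nearest the change. The charges are IAO charges and the bond orders are of Wiberg's kind, in the IAO basis, at B3LYP-D3(BJ)/def2-SVP. The group hangs on the methylene beside C2. The bond to ask about next is C8-C2, then N1-C5 at the other end of the alkyne. At the atoms that carry these two bonds, the two members are about the same in the C8-C2 distance, the N1-C5 distance, the charge on C8, the charge on N1, the charge on C2 and the charge on C5, all at the transition state.

How evenly do C8-C2 and N1-C5 come along in each case? At the transition state of the methoxycarbonyloxy member, C8-C2 and N1-C5 are about equally far along, and at the transition state of the trifluoromethyl member, C8-C2 and N1-C5 are about equally far along. Where on the path do the two saddle points sit? The transition state is early in both members.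

The step ends with the ring closed, in `COC(=O)OCc1cnn(-c2ccccc2)c1` and in `FC(F)(F)Cc1cnn(-c2ccccc2)c1`. For these two products, the reaction energy in electronic energy between the separate, relaxed molecules of the two sides at ωB97M-V/def2-TZVP//B3LYP-D3(BJ)/def2-SVP in the gas phase for the methoxycarbonyloxy member, -113.8 kcal/mol, is lower than that for the trifluoromethyl member, -111.4 kcal/mol.

The geometry calculation has its own pair of barriers, and there the barrier in electronic energy above the separated molecules at B3LYP-D3(BJ)/def2-SVP in the gas phase for the trifluoromethyl member, 5.5 kcal/mol, is higher than that for the methoxycarbonyloxy member, 4.2 kcal/mol.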